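I need the bonds to be made and broken in `C[C:2]#[N+:5][N-:7]/[CH:3]=[N:6]/C(F)F>>C[c:2]1[n:5][n:7][cH:3][n:6]1C(F)F`. C2-N6 has to be made. It is the new bond in the drawing. Nothing has to be broken outright. The step drawn here, read from left to right, is a ring closure of an N-imidoyl nitrile imine to a 4H-1,2,4-triazole.

I read the reactant atom by atom. C2 carries the methyl group and stands in a triple bond to N5. N5 is formally positive. N7 is formally negative and sits between N5 and C3. C3 carries a hydrogen and stands in a double bond to N6. N6 carries the difluoromethyl group. So the atoms run C2, N5, N7, C3, N6 in an open chain, and C2 and N6 are its two ends. Joining them closes a ring. The drawn product has a five-membered ring and carries no formal charges.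

Now I compare the two drawings bond by bond. C2-N5 is triple on the left and a ring bond on the right. N7-C3 is single on the left and a ring bond on the right. C3-N6 is double on the left and a ring bond on the right. I commit to that reading, and I keep C2-N6 as the bond to follow.

Next I fix my terms for what the calculation brings. Unless something else is named, an energy here is an electronic energy at B3LYP-D3(BJ)/def2-SVP in the gas phase, and a barrier is counted from the minimum at the reactant end of the path. By bond order is meant the Wiberg bond order in the IAO basis, by charge the IAO charge. Along the path the bonds change in one stage.

Where does the transition state lie? The transition state lies at 17% of the stretch of the path in which the bonds change. At that point I look at C2-N6. At 17% of the stretch of the path in which the bonds change the electronic energy at B3LYP-D3(BJ)/def2-SVP in the gas phase is 6.6 kcal/mol above the minimum at the reactant end of the path, with C2-N6 at 2.41 Å (bond order 0.19).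

How high is the barrier? The calculation gives a barrier of 6.6 kcal/mol in electronic energy above the minimum at the reactant end of the path at B3LYP-D3(BJ)/def2-SVP in the gas phase. Right beside it stands a barrier of 4.8 kcal/mol in electronic energy above the minimum at the reactant end of the path at ωB97M-V/def2-TZVP//B3LYP-D3(BJ)/def2-SVP in the gas phase.

How far has the bond change come at the transition state? Judged by how far the bond change has come at the transition state, 12% (under 40% early, over 60% late), the transition state is early; the per cent of the stretch says where it lies on the way, which is another measure.

I go on along the path and stay with C2-N6, the bond that closes the ring. At 49% of the stretch of the path in which the bonds change the electronic energy at B3LYP-D3(BJ)/def2-SVP in the gas phase is 2.1 kcal/mol above the minimum at the reactant end of the path, with C2-N6 at 2.05 Å (bond order 0.50). At 49% of that stretch the path is not yet at its end: the energy there lies 47.1 kcal/mol above the minimum at the product end of the path. The step has a reaction energy in electronic energy between the minima at the two ends of the path at B3LYP-D3(BJ)/def2-SVP in the gas phase that comes to -45.0 kcal/mol.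

At what point of the path is C2-N6 midway through its change? C2-N6 reaches half of its change at 57% of the stretch of the path in which the bonds change.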